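`[H]/[C-:9]=[N+:8](\O)C(C)=O.C[CH3:2]`

Student: When this carbon inserts into a carbon-hydrogen bond of ethane, what happens to the three atoms along the way, and how high is the climb?

Begin with the bonds that have to be made and broken. C9-H2 forms, C9-C2 forms, and C2-H2 breaks. That is the whole list of bonds made or broken, and it involves only three atoms: C9, C2 and H2. In the transition state these three make up a ring of three atoms.

Now the structures. The one partner is `[H]/[C-:9]=[N+:8](\O)C(C)=O`. Its C9 carries one hydrogen and a formal negative charge, and it is drawn with a double bond to N8, which carries the formal positive charge, a hydroxyl group and an acetyl group. The other partner is ethane, `C[CH3:2]`, where C2 is one of the two carbons and H2 one of its hydrogens. The product is `CC(=O)[N:8](O)[CH2:9][CH2:2]C`. There C9 is a methylene carbon that holds the former H2 and C2 and is joined to N8 by a single bond, N8 has no formal charge, and the ethane carbons have become the end of a propyl chain on nitrogen.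

The drawings leave several things open. Where do the three atoms stand at the reactant end of the path? Where does the transition state lie? Do the three bonds change in one go or in separate stages? How high is the barrier? And what is left to do at the product end?

Two conventions are needed for what comes: by bond order is meant the Wiberg bond order in the IAO basis, by charge the IAO charge, and the level is B3LYP-D3(BJ)/def2-SVP in the gas phase and the energies are given in electronic energy, unless something else is named; a barrier is counted from the complex of the two partners.

Look at the reactant end, and there at the distances from C9 to H2 and to C2, and at the bond that ethane still holds. The calculation gives that at 3% of the stretch of the path in which the bonds change the electronic energy at B3LYP-D3(BJ)/def2-SVP in the gas phase is 3.8 kcal/mol above the complex of the two partners, with C9-H2 at 1.96 Å (bond order 0.06), C9-C2 at 2.82 Å (0.05), C2-H2 at 1.10 Å (0.89).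

Next, where on the path does each bond pass its midpoint? In the calculation C2-H2 reaches half of its change at 59% of the stretch of the path in which the bonds change, and C9-H2 reaches half of its change at 60% of that stretch. For the carbon-carbon bond, C9-C2 reaches half of its change at 65% of that stretch.

Where is the top of the hill among these marks? According to the calculation, the transition state lies at 64% of that stretch. On its character, judged by how far the bond changes have come, the transition state is central. As for the question of stages, along the path the bonds change in one stage.

How high is that top? The calculation gives a barrier of 17.2 kcal/mol in electronic energy above the complex of the two partners at B3LYP-D3(BJ)/def2-SVP in the gas phase. An energy at a second level on the same geometries gives a barrier of 22.3 kcal/mol in electronic energy above the complex of the two partners at ωB97M-V/def2-TZVP//B3LYP-D3(BJ)/def2-SVP in the gas phase.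

Finally, go to the product end and look at the same three distances again, and at the energy. The calculation finds that at 96% of the stretch of the path in which the bonds change the electronic energy at B3LYP-D3(BJ)/def2-SVP in the gas phase is -15.3 kcal/mol above the complex of the two partners, with C9-H2 at 1.09 Å (bond order 0.93), C9-C2 at 2.13 Å (0.83), C2-H2 at 2.15 Å (0.01).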